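Let us read the drawing before anything else. The reactant `C/[C:4](=[N:6]/[CH3:3])[CH2:1]C` is an imine. The imine carbon C4 carries a methyl group and an ethyl group, and C1 is the methylene carbon of that ethyl group. The nitrogen N6 carries a methyl group, whose carbon is C3, and H3 is one of the hydrogens on C3. On the product side we have two molecules, `C[CH3:1]` and `C[C-:4]=[N+:6]=[CH2:3]`.

Which bonds have to change? C1-C4 breaks. C3-H3 breaks. C1-H3 forms. The ethyl group therefore ends up as ethane, with a hydrogen that stood on the methyl carbon at nitrogen. The reacting atoms C1, C4, N6, C3 and H3 close a ring of five atoms at the transition state. The second product is drawn with a formal negative charge on C4 and a formal positive charge on N6, and only a methyl group sits on C4.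

What would one say with the structures alone? The forecaster reasoned that two sigma bonds are given up for a single new bond to hydrogen and a poorly stabilised dipole. It reasoned that the five-membered ring would force the hydrogen into a bent arrangement between C3 and C1, which should be unfavourable for the transfer. On both counts the forecaster expected a very high barrier. The forecaster argued that the transition state should look like the costly product side, so that the hydrogen would sit closer to C1 than to C3. The forecaster judged that the breaking bond C3-H3 would have changed by a greater share than the forming bond C1-H3.

Now the geometry at the saddle point. The calculation gives 1.43 Å for C1-H3 and 2.56 Å for C1-C4 and 1.36 Å for C3-H3 at the transition state. The guess that the hydrogen would sit closer to C1 than to C3 therefore did not hold. On the forming bond, the forecast of 1.35 Å for C1-H3 came out 0.08 Å too short, which counts as a hit. On the breaking bond to hydrogen, the forecast of 1.45 Å for C3-H3 came out 0.09 Å too long, which counts as a hit.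

How far has each bond come? A word on the yardstick we use: the charges are IAO charges and the bond orders are of Wiberg's kind, in the IAO basis, at B3LYP-D3(BJ)/def2-SVP on the data set's geometries. On the hydrogen's two bonds: C3-H3 has made 48% of its change in bond order at the transition state, and C1-H3 has made 49% of its change in bond order. On these two bonds, the blind forecast that C3-H3 would be further along than C1-H3 at the transition state stays open: the calculation does not settle it. The carbon-carbon bond is the next one to ask about, and there C1-C4 has made 69% of its change in bond order at the transition state. Set against the bond to hydrogen, at the transition state, C3-H3 is less advanced than C1-C4. For the position as a whole, the saddle point is central. Where does the charge sit on the departing carbon and on the hydrogen it receives? The calculation gives a charge of -0.39 e on C1 at the transition state and a charge of 0.13 e on H3.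

Only now do we ask about energies, and we need a convention for them: barriers are counted from the reactant as the data set optimised it on its own; unless something else is named they are given in electronic energy, in the gas phase, at B3LYP-D3/TZVP. The energies are the RGD1 data set's own, at B3LYP-D3/TZVP; the set assigned the saddle point to this reaction with a trained classifier and reports no path followed from it at a DFT level; bond orders and charges are ours, at B3LYP-D3(BJ)/def2-SVP on the data set's geometries. How high is the climb? The calculation gives a barrier of 85.0 kcal/mol in electronic energy at B3LYP-D3/TZVP in the gas phase (above the reactant as the data set optimised it on its own). Held against that number, the blind forecast of 75.0 kcal/mol for the barrier in electronic energy at B3LYP-D3/TZVP in the gas phase (above the reactant as the data set optimised it on its own) came out 10.0 kcal/mol too low. How do the two sides compare? The calculation gives a reaction energy of 44.2 kcal/mol in electronic energy at B3LYP-D3/TZVP in the gas phase (between the molecules of the two sides, each as the data set optimised it on its own). For the back reaction, ethane and the dipole face a reverse barrier of 40.8 kcal/mol in electronic energy at B3LYP-D3/TZVP in the gas phase (above the separate products, each as the data set optimised it on its own).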